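Which bonds have to be made and broken in `C[S@+:4]([CH2:8][CH:9]=[CH2:3])[CH-:5]Cc1ccccc1>>C[S:4][C@@H:5](Cc1ccccc1)[CH2:3][CH:9]=[CH2:8]`? You need C3-C5 to form and C8-S4 to break. As drawn, from left to right, this step is a [2,3]-sigmatropic rearrangement of an allylic sulfonium or ammonium ylide. What do you have in the reactant, `[CH2:3]=[CH:9][CH2:8][S@@+:4](C)[CH-:5]Cc1ccccc1`? Its sulfur, S4, carries a formal positive charge and three carbon groups: a methyl group, the allyl chain through its methylene end C8, and C5. C5 carries the formal negative charge, one hydrogen and a benzyl group. The allyl chain runs from C8 to C9, and C9 is double-bonded to the terminal methylene C3. What happens to that chain? C3-C9 drops to a single bond, and C9-C8 rises to a double bond. At the saddle point, the reacting atoms C3, C9, C8, S4 and C5 form a ring of five atoms. And what do you get? The product, `[CH2:8]=[CH:9][CH2:3][C@H:5](Cc1ccccc1)[S:4]C`, is a neutral thioether with a stereocentre at C5, which bears one hydrogen, the benzyl group, S4 and C3. On geometries from B3LYP-D3(BJ)/def2-SVP throughout: electronic energies in the gas phase, with barriers from the reactant at its lowest located minimum. Between B3LYP/def2-SVP and B3LYP-D3(BJ)/def2-SVP this step's barrier moves by -0.6 kcal/mol: from 4.3 kcal/mol to 3.7 kcal/mol. The median move among 67 steps of its class computed alike is -0.6 kcal/mol; eight of ten moves range from -1.4 kcal/mol to +0.2 kcal/mol: this step lies inside that span. The median move of the class, -0.6 kcal/mol, falls short of the allowance in size, so the allowance weighs more; the barrier at B3LYP-D3(BJ)/def2-SVP of a next step computed alike is estimated by its barrier at B3LYP/def2-SVP with the class's median added, give or take 0.8 kcal/mol: it held in eight of ten or more of these steps. Left as it stands, this step's 4.3 kcal/mol at B3LYP/def2-SVP lies 0.6 kcal/mol from its barrier at B3LYP-D3(BJ)/def2-SVP; the sum comes to 3.7 kcal/mol with the median, 0.0 kcal/mol away: within the allowance. This step is one of the 67 steps counted.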